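In `c1ccc([N-:4][N+:2]#[CH:3])cc1.C1C[C:6](=[O:1])C1>>c1ccc([N:4]2[N:2]=[CH:3][O:1][C:6]23CCC3)cc1`, a phenyl group sits on N4, a single hydrogen on C3, and two methylene groups flank C6. As drawn, from left to right, this step is a 1,3-dipolar cycloaddition of a nitrile imine to a carbonyl group. Partner A is `[CH:3]#[N+:2][N-:4]c1ccccc1`, which bears N2, C3 and N4, and partner B is `[O:1]=[C:6]1CCC1`, which bears O1 and C6. The carbonyl group of partner B belongs to a four-membered ring. Between the two partners, C3-O1 and N4-C6 form, and a five-membered ring closes through N2, C3, O1, C6 and N4. O1-C6 drops to a single bond, and C3-N2 is drawn triple on the left and double on the right. Two questions stand open: how far has each new bond come at the saddle point, and which partner gives electrons?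

The optimised saddle point has lengths of 1.99 Å for C3-O1 and 2.28 Å for N4-C6 at the transition state. The finished ring has C3-O1 measuring 1.36 Å at the product end of the path and N4-C6 measuring 1.46 Å. Bond orders are Wiberg bond orders in the IAO basis and charges are IAO charges, at B3LYP-D3(BJ)/def2-SVP. The same saddle point carries a C3-O1 bond order of 0.30 at the transition state and an N4-C6 bond order of 0.25. At the transition state, C3-O1 and N4-C6 are about equally far along, with a synchronicity of 0.94 at the transition state. The two forming bonds have made 26% of their change in bond order on average at the transition state, and the saddle point is early. The path runs in one stage.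

On the direction of electron flow, the computed charges are plain: partner A has given up 0.06 e of charge at the transition state, and partner B has taken up 0.06 e of charge at the transition state. For the frontier orbitals, the gap from the HOMO of partner A to the LUMO of partner B at B3LYP-D3(BJ)/def2-SVP, 5.2 eV, and the gap from the HOMO of partner B to the LUMO of partner A at B3LYP-D3(BJ)/def2-SVP, 5.3 eV, are about the same.

Barriers are counted from the complex of the two partners; unless something else is named they are given in electronic energy, in the gas phase, at PBE0-D3(BJ)/def2-TZVP//B3LYP-D3(BJ)/def2-SVP. What does it cost to bend each partner into its shape at the saddle point? In the calculation, the electronic distortion energy of partner B at B3LYP-D3(BJ)/def2-SVP in the gas phase, 5.6 kcal/mol, is smaller than that of partner A, 17.8 kcal/mol. Next comes an electronic interaction energy of -17.5 kcal/mol between the two distorted partners at the transition state at B3LYP-D3(BJ)/def2-SVP in the gas phase. How high is the step, and where does it end? The calculation gives a 12.9 kcal/mol barrier in electronic energy above the complex of the two partners at PBE0-D3(BJ)/def2-TZVP//B3LYP-D3(BJ)/def2-SVP in the gas phase. The path closes with a -46.4 kcal/mol reaction energy in electronic energy between the minima at the two ends of the path at PBE0-D3(BJ)/def2-TZVP//B3LYP-D3(BJ)/def2-SVP in the gas phase.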